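How high is the barrier of this step, and how far does that number differ from one level of theory to another?

Start with the bonds that have to be made and broken, all of them in the drawing: `C[CH2:4][OH:6].COc1cccc([C:7](C(F)(F)F)=[O:1])c1>>C[CH:4]=[O:6].COc1cccc([C@H:7](C(F)(F)F)[OH:1])c1`. H4-C7 and H6-O1 form, while H4-C4 and O6-H6 break. Read the labels one atom at a time. H4 leaves C4 of the alcohol and ends on C7, the carbonyl carbon of the ketone, which also carries the trifluoromethyl group and the aromatic ring. H6 leaves O6 and ends on O1. C4-O6 rises to a double bond, and C7-O1 drops to a single bond. Two molecules go in and two come out.

The step drawn here, read from left to right, is an uncatalysed transfer of two hydrogens from an alcohol to a carbonyl group.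

The saddle point and the minima on both sides were optimised at B3LYP-D3(BJ)/def2-SVP. That level is the geometry's own, and each of the other levels here is a single point on those structures. Two questions stand open. How high is the saddle point above the starting molecules at each level? And how far apart do the levels lie?

To fix the terms: here the level is B3LYP-D3(BJ)/def2-SVP in the gas phase, energies are told in electronic energy and a barrier is measured from the separated molecules, save where something else is named. At the geometry's own level the calculation finds a barrier of 17.5 kcal/mol at B3LYP-D3(BJ)/def2-SVP in the gas phase, in electronic energy, above the separated molecules. I take the other levels one by one: the one that keeps the basis set, then the two that share a basis set with each other, then the remaining one. The level that keeps the basis set yields a barrier of 23.9 kcal/mol at B3LYP/def2-SVP//B3LYP-D3(BJ)/def2-SVP in the gas phase, in electronic energy, above the separated molecules. Next comes a barrier of 25.2 kcal/mol at M06-2X/6-311+G(d,p)//B3LYP-D3(BJ)/def2-SVP in the gas phase, in electronic energy, above the separated molecules. Beside it stands a barrier of 25.1 kcal/mol at ωB97X-D/6-311+G(d,p)//B3LYP-D3(BJ)/def2-SVP in the gas phase, in electronic energy, above the separated molecules. The series closes with a barrier of 19.9 kcal/mol at PBE0-D3(BJ)/def2-TZVP//B3LYP-D3(BJ)/def2-SVP in the gas phase, in electronic energy, above the separated molecules.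

Now the two ends of the path, in the same order of levels. The geometry's own level has a reaction energy of -2.2 kcal/mol at B3LYP-D3(BJ)/def2-SVP in the gas phase, in electronic energy, between the separate, relaxed molecules of the two sides. The level that keeps the basis set has a reaction energy of -1.6 kcal/mol at B3LYP/def2-SVP//B3LYP-D3(BJ)/def2-SVP in the gas phase, in electronic energy, between the separate, relaxed molecules of the two sides. Next comes a reaction energy of -3.8 kcal/mol at M06-2X/6-311+G(d,p)//B3LYP-D3(BJ)/def2-SVP in the gas phase, in electronic energy, between the separate, relaxed molecules of the two sides. Beside it stands a reaction energy of -3.2 kcal/mol at ωB97X-D/6-311+G(d,p)//B3LYP-D3(BJ)/def2-SVP in the gas phase, in electronic energy, between the separate, relaxed molecules of the two sides. The series closes with a reaction energy of -2.2 kcal/mol at PBE0-D3(BJ)/def2-TZVP//B3LYP-D3(BJ)/def2-SVP in the gas phase, in electronic energy, between the separate, relaxed molecules of the two sides.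

That leaves your second question, the gaps between the barriers, and the order of levels stays as it was. From B3LYP-D3(BJ)/def2-SVP to B3LYP/def2-SVP//B3LYP-D3(BJ)/def2-SVP the barrier, counted from the separated molecules, rises by 6.4 kcal/mol; both barriers are in electronic energy in the gas phase. Next, from B3LYP-D3(BJ)/def2-SVP to M06-2X/6-311+G(d,p)//B3LYP-D3(BJ)/def2-SVP the barrier, counted from the separated molecules, rises by 7.7 kcal/mol; both barriers are in electronic energy in the gas phase. Then, from B3LYP-D3(BJ)/def2-SVP to ωB97X-D/6-311+G(d,p)//B3LYP-D3(BJ)/def2-SVP the barrier, counted from the separated molecules, rises by 7.6 kcal/mol; both barriers are in electronic energy in the gas phase. Finally, from B3LYP-D3(BJ)/def2-SVP to PBE0-D3(BJ)/def2-TZVP//B3LYP-D3(BJ)/def2-SVP the barrier, counted from the separated molecules, rises by 2.4 kcal/mol; both barriers are in electronic energy in the gas phase.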